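`CC[CH:5]=[N+:8]=[N-:2].FC(F)(F)[C:4]#[CH:3]`

Which groups sit on the reacting atoms? An ethyl group and a hydrogen stand on C5, the carbon end of the diazo compound. A trifluoromethyl group stands on C4 of the alkyne, and a hydrogen stands on C3, its other carbon. The reaction as drawn is `CC[CH:5]=[N+:8]=[N-:2].FC(F)(F)[C:4]#[CH:3]>>CC[C@H:5]1[N:8]=[N:2][CH:3]=[C:4]1C(F)(F)F`.

How are the reacting atoms bonded at the start? C5, N8 and N2 form a chain, with C5-N8 and N8-N2 each drawn as a double bond. N8 carries a formal positive charge and N2 a formal negative one. C4-C3 is drawn as a triple bond.

Which atoms join? The product has C5 bonded to C4 and N2 bonded to C3. So the carbon with the ethyl group joins the carbon with the trifluoromethyl group, and the terminal nitrogen joins the carbon with the hydrogen. Two bonds form in this one step, C5-C4 and N2-C3.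

What becomes of the multiple bonds? C5-N8 drops to a single bond. C4-C3 drops to a double bond. N8-N2 is drawn double on both sides of the arrow. The product as drawn carries no formal charges.

What does the product look like? It is a five-membered ring of C5, N8, N2, C3 and C4. C5 is a stereocentre, bonded to its hydrogen, the ethyl group, N8 and C4. C4 keeps the trifluoromethyl group, and C3 keeps its hydrogen. At the saddle point, the reacting atoms form a ring of five atoms.

Energies are electronic, at B3LYP-D3(BJ)/def2-SVP; the barrier is counted from the complex of the two partners; each number in a solvent rests on single points at the gas-phase geometries and is set against the gas phase; 0.5 kcal/mol or less counts as about the same. The calculation finds for this step a barrier of 9.6 kcal/mol in the gas phase.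

The conductor-like model lowers the barrier by 0.2 kcal/mol in acetonitrile and lowers it by 0.1 kcal/mol in toluene: both count as about the same as in the gas phase. SMD lowers the barrier by 0.2 kcal/mol in acetonitrile and raises it by 0.1 kcal/mol in toluene: both count as about the same as in the gas phase. For each solvent the two continuum models, the conductor-like one and SMD, give barriers within 0.5 kcal/mol of each other.

By charge is meant the IAO charge. The labelled atoms are C5, N8 and N2 of the diazo chain and C4 and C3 of the alkyne, and at them C5-C4 and N2-C3 form, C5-N8 drops to a single bond, C4-C3 drops to a double bond, and N8-N2 is drawn double on both sides. Signs aside, the labelled atoms bear 0.16 e less charge at the transition state than at the reactant end of the path. Of every 100 steps computed alike whose labelled atoms bear over 0.10 e less charge, signs aside, at the transition state, acetonitrile in the conductor-like model lowers the barrier in 31, leaves it about the same in 36 and raises it in 33: this step is one of the 36 with about the same barrier; in SMD acetonitrile leaves this step's barrier about the same.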